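`CO[C@:7]12[CH:3]=[CH:11][C@H:4]([O:8][C:5]1=O)[C:6](c1cccs1)=[CH:2]2>>CO[c:7]1[cH:3][cH:11][cH:4][c:6](-c2cccs2)[cH:2]1.O=[C:5]=[O:8]`

`CO[C@@:7]12[CH:3]=[CH:11][C@@H:4]([O:8][C:5]1=O)[C:6](C(F)(F)F)=[CH:2]2>>CO[c:7]1[cH:3][cH:11][cH:4][c:6](C(F)(F)F)[cH:2]1.O=[C:5]=[O:8]`

Read from left to right, both reactions drawn here are of one class: each is a retro-Diels-Alder loss of carbon dioxide from the bicyclic adduct of a 2-pyrone and an alkyne.

Both reactions start from one bicyclic skeleton, in which the bridgehead carbons C7 and C4 are linked by three bridges. One bridge is C3-C11, a carbon-carbon double bond. A second is C2-C6, also a double bond, with C2 attached to C7 and C6 attached to C4. The third bridge is a cyclic ester link: C5, which carries a carbonyl oxygen, is bonded to C7, and O8 is bonded to C5 and C4. C7 bears a methoxy group and C4 bears a hydrogen in both the 2-thienyl member and the trifluoromethyl member. In each member two bonds break, C7-C5 and C4-O8, and the drawing has no bond that forms. The one group that differs stands on C6: the 2-thienyl member has a five-membered sulfur ring there, joined through the carbon next to sulfur, and the trifluoromethyl member has a carbon bearing three fluorines. C6 belongs to neither breaking bond; it is next to C4, which loses O8, and it is two bonds from C7 by way of C2. The products of each member are carbon dioxide, made of C5, O8 and the carbonyl oxygen, and a benzene ring built from C7, C3, C11, C4, C6 and C2. On that ring the methoxy group stands on C7 and the varied group on C6, meta to each other, with C2 between them.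

The level B3LYP-D3(BJ)/def2-SVP and the gas phase apply to every barrier here; the two barriers have the same kind of zero: the reactant at its lowest located minimum; no lower barrier is named where the two lie within 1.0 kcal/mol; no structure is optimised anew for the other kind of energy: geometries and harmonic frequencies are those of B3LYP-D3(BJ)/def2-SVP; the zero-point-corrected energy is the electronic energy plus the zero-point energy of the harmonic vibrations.

In electronic energy the barrier is 13.8 kcal/mol for the 2-thienyl member and 12.6 kcal/mol for the trifluoromethyl member: the trifluoromethyl member has the lower barrier, by 1.2 kcal/mol.

In the zero-point-corrected energy, the 2-thienyl member has a barrier of 12.3 kcal/mol and the trifluoromethyl member one of 11.2 kcal/mol: the two lie 1.1 kcal/mol apart, and the trifluoromethyl member has the lower barrier.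

Between electronic energy and the zero-point-corrected energy the two barriers move by -1.5 kcal/mol (the 2-thienyl member) and -1.4 kcal/mol (the trifluoromethyl member); the trifluoromethyl member's barrier less the 2-thienyl member's makes a gap of -1.2 kcal/mol before the change and of -1.1 kcal/mol after, a move of 0.1 kcal/mol.

For the 329 pairs counted in this class, which 247 reactions make up, a barrier's move has a median size of 1.7 kcal/mol, a gap's move one of 0.1 kcal/mol, and eight of ten gaps move by no more than 0.2 kcal/mol; the order that is called in electronic energy, in 129 pairs, stands in the zero-point-corrected energy in 123, is turned round in none and is too close to call in 6; the class's count takes in this pair too.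

For a further pair of this class, the gap in the zero-point-corrected energy is usually found within 0.2 kcal/mol of the gap in electronic energy; a single barrier is another matter: its median move, 1.7 kcal/mol, is at least twice the gap's, 0.1 kcal/mol; how true the harmonic treatment is lies outside these numbers.

For this pair the gap's move is 0.1 kcal/mol: within the 0.2 kcal/mol that covers eight cases of ten; and the order stands: the lower barrier is the trifluoromethyl member's in electronic energy and in the zero-point-corrected energy.

How often such an estimate holds was counted on some computed cases of the class; for further cases it may hold less often.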